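`C1C[C@@H]2[C@@](CCC(C2(C)C)=O)(C)[C@@H](C[CH2:1][C@H:2]2[CH2:9][CH2:7][CH2:6][C@H:3]([C@:4]2([CH3:8])[CH2:5]CC(=O)O)[C:10](C)=C)C1=C`

A: A pair of fused rings carries a ketone, a carbon with paired methyl groups and an exocyclic methylene, and a short chain ending at C1 ties that pair to a separate cyclohexane at C2: `C1C[C@@H]2[C@@](CCC(C2(C)C)=O)(C)[C@@H](C[CH2:1][C@H:2]2[CH2:9][CH2:7][CH2:6][C@H:3]([C@:4]2([CH3:8])[CH2:5]CC(=O)O)[C:10](C)=C)C1=C`.

B: The moving part is that separate ring, C3-C6-C7-C9-C2-C4, with methyl C8 and the acid chain from C5 on C4, and an isopropenyl group from C10 on C3. The ketone and the methylene lie outside it. The motion is a cyclohexane ring leaving its chair.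

A: Which chair does the ring leave?

B: The chair is the one in which C10 on C3 is equatorial, C1 on C2 is equatorial, C8 on C4 is axial and C5 on C4 is equatorial. A chair with an axial group need not be the lower of the ring's two chairs. Where do the geometries come from?

A: The source of the geometries and energies is OrbMol v2, a neural network potential.

B: The forecaster treated the ring as a crowded cyclohexane and began from the parent's costs for the barrier and for the twist-boat. The forecaster saw quaternary C4 between C3 and C2, each with a large group, and judged that axial C8 pressed on the axial hydrogens at C6 and C9 while the chain at C5 sat gauche to C10 and to C1. Twisting, in that view, would swing C8 outward and release part of this strain, taking the end somewhat down. Against that, the forecaster held the torsions around C3-C4 and C4-C2 to be stiff, and reasoned that the ring would pucker mainly through the C6-C7-C9 side, where eclipsing among methylene carbons kept the barrier near the parent's. The forecaster expected C10 and C1 to stay roughly pseudo-equatorial, and the bicyclic part and the acid group to act as spectators. The forecaster therefore settled on a barrier a little below the parent's and a twist-boat also a little below the parent's.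

A: What did the ring become on the computed path?

B: The two minima are a chair and a twist-boat. The total pucker of the ring moves from 0.60 Å through 0.63 Å at the transition state to 0.79 Å.

A: The measure is gas-phase electronic energy, from the starting minimum, unless noted. The path crosses a 9.2 kcal/mol barrier in electronic energy. The path started from one starting conformer. The guess for the barrier in electronic energy, 10.3 kcal/mol, turned out 1.1 kcal/mol too high.

B: Where does the end of the path sit?

A: The end lies 5.8 kcal/mol above the start in electronic energy. The guess of 4.5 kcal/mol for the end minus the start in electronic energy turned out 1.3 kcal/mol too low. The potential stands in for ωB97M-V in def2-TZVPD.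

B: The twist-boat holds a barrier of 3.4 kcal/mol in electronic energy for the way back. The same path yields 9.5 kcal/mol as the free energy of activation at 298 K (low modes after Grimme). In free energy at 298 K the end lies at 6.6 kcal/mol against the start. Other ways out of this chair, and the other chair, were not computed.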